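`CO[C:1]1=[CH:9][C@H:4]2[O:5][C:11](=O)[C@@H:8]1[C:3](C)=[C:7]2C(F)(F)F>>CO[c:1]1[cH:9][cH:4][c:7](C(F)(F)F)[c:3](C)[cH:8]1.O=[C:11]=[O:5]`

`CO[C:1]1=[CH:9][C@H:4]2[O:5][C:11](=O)[C@@H:8]1[C:3](C)=[C:7]2Br>>CO[c:1]1[cH:9][cH:4][c:7](Br)[c:3](C)[cH:8]1.O=[C:11]=[O:5]`

The two reactions shown share their class: either one, taken from left to right as drawn, is a retro-Diels-Alder loss of carbon dioxide from the bicyclic adduct of a 2-pyrone and an alkyne.

The trifluoromethyl member and the bromo member share the skeleton of their left-hand sides: the bridgeheads C4 and C8 are joined by one bridge of C9 and C1, one of C7 and C3, and one of O5 and C11. C1 carries a methoxy group, C3 a methyl group and C11 a carbonyl oxygen. Each right-hand side holds carbon dioxide, made up of C11, O5 and that carbonyl oxygen, beside a substituted benzene ring whose carbons run C1, C9, C4, C7, C3, C8.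

Two bonds of the left-hand side are gone on the right: C8-C11 and C4-O5. No pair of atoms that stands unbonded on the left is bonded on the right. O5-C11 rises to a double bond. C8-C1, C8-C3, C9-C4 and C4-C7, single on the left, gain double-bond character as bonds of the benzene ring. C1-C9 and C3-C7, drawn double on the left, become bonds of the same ring.

The one group that differs stands on C7: a trifluoromethyl group in the trifluoromethyl member, a bromine atom in the bromo member. On the left-hand side C7 is double-bonded to C3 and single-bonded to C4, which places the group next to C4, an end of the lost C4-O5. On the right-hand side the group stands on the benzene ring between C4 and C3, para to the methoxy-bearing C1.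

The structures of reactants and products were optimised once, at B3LYP-D3(BJ)/def2-SVP, and both levels use them; for both members the reaction energy is taken between the separate, relaxed molecules of the two sides, right-hand side less left-hand side; reaction energies are ranked with their signs, the more negative being the lower, and not ranked at 1.0 kcal/mol or less apart; neither the kind of energy nor the medium changes: each number is an electronic reaction energy in the gas phase.

The reaction energies at M06-2X/def2-TZVP are -44.2 kcal/mol (the trifluoromethyl member) and -43.0 kcal/mol (the bromo member): the trifluoromethyl member is lower in reaction energy by 1.2 kcal/mol.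

For the reaction energy at ωB97M-V/def2-TZVP the calculation returns -41.0 kcal/mol for the trifluoromethyl member and -40.1 kcal/mol for the bromo member; the two differ by 0.9 kcal/mol: too close to call.

On paper, the bromo member's reaction forwards and the trifluoromethyl member's backwards add up to an exchange, whose energy is the bromo member's reaction energy less the trifluoromethyl member's.

On going from M06-2X/def2-TZVP to ωB97M-V/def2-TZVP the reaction energy of the trifluoromethyl member shifts by +3.2 kcal/mol, the one of the bromo member by +2.9 kcal/mol: the difference goes from +1.2 kcal/mol to +0.9 kcal/mol, a change of 0.3 kcal/mol.

Within the class (326 counted pairs from 245 reactions), a pair's difference changes by a median of 0.2 kcal/mol, against 2.7 kcal/mol for a reaction energy alone, both as sizes; in eight pairs out of ten the change is 0.3 kcal/mol or less; ranking is possible at M06-2X/def2-TZVP for 242 pairs: at ωB97M-V/def2-TZVP the ranking comes out the same in 228, opposite in none, too close to call in 14; this pair was itself counted.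

If a further pair from the class is to be judged, the difference at ωB97M-V/def2-TZVP can be put equal to the one at M06-2X/def2-TZVP, a rule that is off by 0.3 kcal/mol or less eight times out of ten; of the 242 ranked pairs the ranking survives in 228; single reaction energies are shifted at least twice as much, 2.7 kcal/mol against 0.2 kcal/mol in the median; the accuracy of either level is not what these counts test.

The rule, applied to this pair, misses by 0.3 kcal/mol, within the 0.3 kcal/mol allowed; the ranking that can be given at M06-2X/def2-TZVP, with the trifluoromethyl member lower, is too close to call at ωB97M-V/def2-TZVP.

How often such an estimate holds was counted on some computed cases of the class; for further cases it may hold less often.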